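Groups at the reacting atoms, straight from the drawing `C[N-:5][N+:9]#[C:2]C(F)(F)F.C1C[C:3](=[O:4])CCO1>>C[N:5]1[N:9]=[C:2](C(F)(F)F)[O:4][C:3]12CCOCC2`: a methyl group on N5, a trifluoromethyl group on C2, and two ring methylene groups on C3. As drawn, from left to right, this step is a 1,3-dipolar cycloaddition of a nitrile imine to a carbonyl group.

The left molecule, `C[N-:5][N+:9]#[C:2]C(F)(F)F`, is a chain: methyl group, N5, N9, C2, trifluoromethyl group. N5 carries the formal negative charge and has a single bond to N9. N9 carries the formal positive charge and has a triple bond to C2. N9 has no substituent of its own, and C2 bears no hydrogen. N5 and C2 are the two ends of the three-atom unit, and these ends take up the new bonds.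

The other molecule, `[O:4]=[C:3]1CCOCC1`, is a six-membered cyclic ketone. C3 is the carbonyl carbon, double-bonded to O4 and flanked by the two methylene groups. Each of these leads on through a second methylene group to the ring oxygen, which takes no part in the bond changes.

The pairing is C2 with O4 and N5 with C3. Two bonds form, C2-O4 and N5-C3. C2-N9, triple on the left, is a double bond on the right, and O4-C3 drops to a single bond. The bonds within the methyl group, the trifluoromethyl group and the rest of the ketone ring stay as drawn.

What is new in `C[N:5]1[N:9]=[C:2](C(F)(F)F)[O:4][C:3]12CCOCC2` is a five-membered ring of N5, N9, C2, O4 and C3, which shares C3 with the six-membered ring as a spiro centre. C3 now bears O4, N5 and its two methylene groups, C2 bears O4, N9 and the trifluoromethyl group, and the formal charges are gone.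

In this class two molecules meet at the saddle point; level, geometries and harmonic frequencies: B3LYP-D3(BJ)/def2-SVP; ideal gases, 298.15 K, 1 atm each; barriers count from the separated molecules. The Gibbs free energy of activation is the electronic barrier plus the changes in zero-point energy and thermal enthalpy, plus the entropy term, which is minus the temperature times the change in entropy. In electronic energy 5.1 kcal/mol, in free energy 20.2 kcal/mol: this reaction's correction comes to +15.1 kcal/mol. The entropy term alone comes to +14.7 kcal/mol: at the saddle point two molecules move as one unit, and free motion has turned into vibration. Over 39 counted reactions of the class: a median of +13.7 kcal/mol, +12.8 kcal/mol to +14.8 kcal/mol for four in five; here it lies over that range. Among these reactions a correction of +13.7 kcal/mol brought the electronic barrier to the one in free energy, within a margin of 1.1 kcal/mol, in at least four cases in five. 5.1 kcal/mol plus 13.7 kcal/mol makes 18.8 kcal/mol; computed: 20.2 kcal/mol; the gap, 1.4 kcal/mol, lies outside the margin.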